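Which groups sit on the reacting atoms here? Read them off the drawing: `[CH:3]#[N+:2][NH-:1].C[C:7]#[C:9]C#N>>C[c:7]1[nH:1][n:2][cH:3][c:9]1C#N`. The molecule on the left is a chain of three atoms, C3, N2 and N1, and each end of the chain carries one hydrogen. C3 is triply bonded to N2. N2 bears the formal positive charge, N1 the formal negative charge. The second molecule, `C[C:7]#[C:9]C#N`, has its reacting atoms in the carbon-carbon triple bond C9-C7. What hangs on those two carbons? C7 carries a methyl group and C9 a cyano group, and the triple bond of the cyano group stays as drawn from left to right.

As drawn, from left to right, this step is a 1,3-dipolar cycloaddition of a nitrile imine to an alkyne.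

Which atom meets which? Read the labels across the arrow and you see N1 bonded to C7, the carbon with the methyl group, and C3 bonded to C9, the carbon with the cyano group. Two bonds form in this step: N1-C7 and C3-C9. And the two triple bonds that hold the reacting carbons? C3-N2 and C9-C7 are both triple on the left. Each drops in order and stands on the right as a bond of the ring. At the saddle point the reacting atoms form a ring of five atoms. What is new in the product, `C[c:7]1[nH:1][n:2][cH:3][c:9]1C#N`? You now have a five-membered ring with the two new bonds in it, and the formal charges are gone; N1 and C3 still bear their hydrogens, C7 its methyl group and C9 its cyano group.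

Gas phase, electronic energies, barriers from the separated molecules; the geometries come from B3LYP-D3(BJ)/def2-SVP. 5.6 kcal/mol at B3LYP-D3(BJ)/def2-SVP, 7.5 kcal/mol at ωB97M-V/def2-TZVP: this step's barrier moves by +1.9 kcal/mol between the two. For that change the class's median is +3.5 kcal/mol over 103 steps computed alike; eight of ten lie between +2.6 kcal/mol and +4.8 kcal/mol; this step lies under the lower end of that span. The barrier at B3LYP-D3(BJ)/def2-SVP with the class's median added came within 1.3 kcal/mol of the barrier at ωB97M-V/def2-TZVP in eight of ten or more of these steps: allow for as much on a next step of the class. For this step the sum did not come within the allowance: 9.1 kcal/mol, 1.6 kcal/mol from its barrier at ωB97M-V/def2-TZVP.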